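Two reactants are drawn, `CC(=O)N(C)[C:6]1=[CH:4][C:3](=[O:5])[C:9](=[O:8])[O:2]1` and `COc1ccc([C:6]2=[CH:4][C:3](=[O:5])[C:9](=[O:8])[O:2]2)cc1`, and each is a five-membered ring that holds one oxygen atom, two adjacent carbonyl groups and one carbon-carbon double bond. Going round the ring, O2 is bonded to C9, C9 to C3, C3 to C4, C4 to C6, and C6 back to O2. C9 bears O8 and C3 bears O5.

For the acetyl(methyl)amino member the step is `CC(=O)N(C)[C:6]1=[CH:4][C:3](=[O:5])[C:9](=[O:8])[O:2]1>>CC(=O)N(C)[C:6]([CH:4]=[C:3]=[O:5])=[O:2].[C-:9]#[O+:8]`, and the 4-methoxyphenyl member is drawn with the same change. O2-C9 breaks, C9-C3 breaks, and C9 departs with O8 as carbon monoxide. An open chain stays behind with C3, C4 and C6 in it.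

The one change is the group on C6: acetyl(methyl)amino in one member, 4-methoxyphenyl in the other. No bond to C6 breaks. C6 is the direct neighbour of O2, an atom that loses a bond, and the varied group sits on that neighbour.

How high is the barrier in each member? Where does the change show at the transition state: at O2-C9, close to the group, or at C9-C3, further off? And where does the step end?

The barrier comes first. The level is ωB97M-V/def2-TZVP//B3LYP-D3(BJ)/def2-SVP in the gas phase and the energies are given in electronic energy, unless something else is named; a barrier is counted from the reactant at its lowest located minimum. Going from the acetyl(methyl)amino member to the 4-methoxyphenyl member raises the barrier in electronic energy above the reactant at its lowest located minimum at ωB97M-V/def2-TZVP//B3LYP-D3(BJ)/def2-SVP in the gas phase by 5.8 kcal/mol, from 22.9 kcal/mol to 28.7 kcal/mol.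

Next come the saddle points. By bond order is meant the Wiberg bond order in the IAO basis, at B3LYP-D3(BJ)/def2-SVP. Start at O2, the neighbour of C6. How long is O2-C9 in each member, how far have the two breaking bonds come, and how evenly do they go? The two members are about the same in the O2-C9 distance, the mean share of their change in bond order that the two breaking bonds have made and the synchronicity, all at the transition state.

That leaves C9-C3, the bond between the two carbonyl carbons. In the optimised structures, C9-C3 at the transition state of the acetyl(methyl)amino member, 2.06 Å, is shorter than that bond at the transition state of the 4-methoxyphenyl member, 2.10 Å.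

Which of the two breaking bonds has come further within the acetyl(methyl)amino member? At the transition state of the acetyl(methyl)amino member, C9-C3 is less advanced than O2-C9.

And how far along the path does the saddle point lie? The transition state is late in both members.

Where does the step end? The product side holds the open chain and carbon monoxide as separate molecules. The reaction energy in electronic energy between the separate, relaxed molecules of the two sides at ωB97M-V/def2-TZVP//B3LYP-D3(BJ)/def2-SVP in the gas phase for the acetyl(methyl)amino member, 8.3 kcal/mol, is lower than that for the 4-methoxyphenyl member, 15.1 kcal/mol.

How far does the gap between the barriers hang on the method? The barrier in electronic energy above the reactant at its lowest located minimum at B3LYP-D3(BJ)/def2-SVP in the gas phase for the acetyl(methyl)amino member, 23.6 kcal/mol, is lower than that for the 4-methoxyphenyl member, 29.2 kcal/mol.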